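Five atoms make up the ring in which the bonds change: `[CH:6]#[N+:2][NH-:8].c1cc([C:5]#[CH:7])ccn1>>c1cc(-[c:5]2[cH:6][n:2][nH:8][cH:7]2)ccn1`. The smaller molecule is a three-atom chain of C6, N2 and N8. C6 carries one hydrogen and is joined to N2 by a triple bond. N2 bears a formal positive charge. N8, singly bonded to N2, carries one hydrogen and a formal negative charge. The other molecule is a pyridine with an ethynyl group on the ring carbon opposite the ring nitrogen. C5 is the triple-bonded carbon attached to the pyridine ring, and C7 is the terminal carbon, with one hydrogen. C6-C5 forms, joining the carbon end of the chain to the carbon that carries the pyridine ring, and in the same step N8-C7 forms, joining the nitrogen end of the chain to the terminal carbon. The new ring is an uncharged pyrazole, with the pyridine ring on C5 and one hydrogen on each of C6, C7 and N8.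

The numbers of 33 reactions of our own computing, each, as drawn, a 1,3-dipolar cycloaddition of a nitrile imine to an alkyne, stand together on a card (a summary in numbers, counted over reactions of one class) of this reaction's class; all of them pair a nitrile imine with a terminal alkyne; for each the path counted is the one that bonds the substituted carbon of the alkyne to the carbon end of the dipole; in all they have 10 to 15 non-hydrogen atoms. Energies are electronic energies at ωB97M-V/def2-TZVP//B3LYP-D3(BJ)/def2-SVP in the gas phase; a barrier counts from the separated molecules. The card's barriers have a median of 5.5 kcal/mol; eight of ten lie between 1.5 kcal/mol and 9.4 kcal/mol. The card checks itself: one member is left out and estimated by the median of the rest, and so each in turn; the mean miss is 2.3 kcal/mol, and for 52% of the members the estimate comes within two kcal/mol. The card's estimate for this reaction, made without it, comes to 5.4 kcal/mol. Calculated, this reaction's barrier is 8.7 kcal/mol. That lies inside the span of the card's middle eight tenths. By 3.3 kcal/mol the estimate is too low: a miss larger than the card's mean error, 2.3 kcal/mol. At the saddle point, C6-C5: between 2.32 Å and 2.47 Å in eight of ten of the card's reactions, 2.36 Å by the card's estimate, 2.37 Å in the calculation; N8-C7: between 2.28 Å and 2.45 Å in eight of ten of the card's reactions, 2.38 Å by the card's estimate, 2.32 Å in the calculation.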